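We put the step on the board and ask what the forecaster saw at a glance: `C=[CH:4][C:7](N)=O.C[CH:2]=[C:8](O)O>>C=[CH:4][CH:2](C)[C:8](O)(O)[C:7](N)=O`. The forecaster pictured one concerted shift in which the carboxamide group would slide from C4 to C8 across a new C2-C4 linkage.

Let us name the players. Partner A is `C=[CH:4][C:7](N)=O`, which bears C4 and C7, and partner B is `C[CH:2]=[C:8](O)O`, which bears C2 and C8. Now we read what is drawn. In partner A, C4 carries the methylene end through a double bond and is joined to C7, the carbon of the amide group. In partner B, C2 and C8 share a double bond; C2 carries a methyl group and C8 carries two hydroxyl groups. Two bonds must form, C8-C7 and C2-C4, and C7-C4 must break, while C8-C2 drops to a single bond. In the drawn product, C8 holds its two hydroxyl groups and the amide carbon, and C4 keeps its double bond to the methylene end. The reacting atoms C2, C4, C7 and C8 form a ring of four atoms at the transition state.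

We follow the forecaster's reasoning from here. The forecaster reasoned that the two hydroxyl groups and the methyl group would push density into the double bond and make C2 a good nucleophile. The forecaster expected C4 to be a less natural site of attack than the methylene end. The forecaster argued that the bond from C4 to the carbonyl carbon would be costly to break. It mistakenly expected C7 to become pentacoordinate-like in the bridging arrangement, where that carbon would have only four neighbours. The forecaster judged the barrier from these costs. The forecaster reasoned that an easy nucleophilic approach would draw C2 toward C4. It expected a longer C8-C7 distance, with that bond forming later as the carboxamide carbon bridges. The forecaster reasoned that making and breaking would be balanced in a single bridging structure, and it concluded that the transition state would be central.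

Now we turn to the calculation and begin with the height of the climb. We fix our terms for it: unless something else is named, an energy here is an electronic energy at ωB97M-V/def2-TZVP on geometries from B3LYP-D3(BJ)/def2-SVP in the gas phase, and a barrier is counted from the separated molecules. Keeping the structures of the saddle point and of the minima on both sides as B3LYP-D3(BJ)/def2-SVP gave them, the barrier in electronic energy above the separated molecules in the gas phase is 67.8 kcal/mol at B3LYP-D3(BJ)/def2-SVP, 73.3 kcal/mol at M06-2X/def2-TZVP and 71.9 kcal/mol at ωB97M-V/def2-TZVP. The blind forecast of 52.0 kcal/mol for the barrier in electronic energy above the separated molecules at ωB97M-V/def2-TZVP//B3LYP-D3(BJ)/def2-SVP in the gas phase lies 19.9 kcal/mol under the calculated value.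

With the height on the board, we go round the ring bond by bond. Partner A brings in C7-C4 measuring 1.49 Å at the reactant end of the path. The same bond then shows C7-C4 measuring 1.63 Å at the transition state. The bond that joins the partners at the amide carbon comes out as C8-C7 measuring 1.65 Å. The forecast of 2.25 Å for C8-C7 is 0.60 Å longer than the calculated value. On the other side of the ring, the optimised structure has C2-C4 measuring 2.08 Å. The forecast of 2.10 Å for C2-C4 is 0.02 Å longer than the calculated value and counts as a hit.

Next we ask how charge moves between the partners, and we look at their frontier orbitals. The gap from the HOMO of partner A to the LUMO of partner B at B3LYP-D3(BJ)/def2-SVP, 7.9 eV, is larger than the gap from the HOMO of partner B to the LUMO of partner A at B3LYP-D3(BJ)/def2-SVP, 4.7 eV. To count charge and bonds, we agree that the bond orders are of Wiberg's kind, in the IAO basis and the charges are IAO charges, at B3LYP-D3(BJ)/def2-SVP. Partner B has given up 0.28 e of charge at the transition state, and partner A has taken up 0.28 e of charge at the transition state. Atom by atom, C2 carries a charge of -0.25 e on C2 at the reactant end of the path, then a charge of 0.06 e on C2 at the transition state. Across the ring, C7 carries a charge of 0.43 e on C7 at the reactant end of the path, then a charge of 0.34 e on C7 at the transition state.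

Our remaining question is how far each bond has travelled. The three ring bonds carry a bond order of 0.73 for C8-C7, a bond order of 0.35 for C2-C4 and a bond order of 0.78 for C7-C4. The drawn double bond of partner B stands at a bond order of 1.03 for C8-C2. As percentages, C8-C7 stands at 82% of its change in bond order, and C2-C4 stands at 35% of its change in bond order. For the bond that breaks, C7-C4 stands at 23% of its change in bond order. Along the way, along the path C8-C7 changes before C2-C4, and along the path C8-C7 changes before C7-C4. The forecaster's guess that C8-C7 would form later than C2-C4 does not hold. Seen whole, the path runs in one stage. The three forming and breaking bonds have made 47% of their change in bond order on average at the transition state. The blind forecast that the transition state would be central holds: the saddle point is central.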